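In `N#Cc1ccc([C:1]#[N+:3][CH2-:7])cc1`, C1 carries a benzene ring with a cyano group at the para position, N3 bears the formal positive charge, and the methylene end C7 bears the formal negative charge. In `N#CC[N:9]=[CH2:5]`, the methylene end C5 is doubly bonded to N9, and N9 carries a cyanomethyl group.

What do these two molecules make? The whole step as drawn is `N#Cc1ccc([C:1]#[N+:3][CH2-:7])cc1.N#CC[N:9]=[CH2:5]>>N#CC[N:9]1[CH2:7][N:3]=[C:1](c2ccc(C#N)cc2)[CH2:5]1`. As drawn, from left to right, this step is a 1,3-dipolar cycloaddition of a nitrile ylide to an imine. Two bonds form, C1-C5 and C7-N9, while C1-N3 drops from a triple to a double bond and C5-N9 drops to a single bond. The product `N#CCN1CN=C(c2ccc(C#N)cc2)C1` holds a five-membered ring beside the benzene ring.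

How high is the saddle point between these two ends, and does its height depend on how it is counted? A convention comes first: unless something else is named, an energy here is an electronic energy at ωB97M-V/def2-TZVP on geometries from B3LYP-D3(BJ)/def2-SVP in the gas phase and a barrier is counted from the separated molecules. On that footing the calculation finds a barrier of 1.8 kcal/mol in electronic energy above the separated molecules at ωB97M-V/def2-TZVP//B3LYP-D3(BJ)/def2-SVP in the gas phase. The starting point is part of any such number. The same saddle point also carries a barrier of 9.8 kcal/mol in electronic energy above the complex of the two partners at ωB97M-V/def2-TZVP//B3LYP-D3(BJ)/def2-SVP in the gas phase.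

What becomes of the number when the bare electronic energy gives way to other kinds of energy? Each kind is a separate question about one and the same saddle point. The first answer is a barrier of 3.2 kcal/mol in electronic energy with zero-point energy above the separated molecules at ωB97M-V/def2-TZVP//B3LYP-D3(BJ)/def2-SVP in the gas phase. Enthalpy is the next kind, with a barrier of 2.7 kcal/mol in enthalpy above the separated molecules at ωB97M-V/def2-TZVP//B3LYP-D3(BJ)/def2-SVP in the gas phase.

And free energy, with every vibration treated as harmonic? Here the saddle point stands at a barrier of 15.7 kcal/mol in free energy (harmonic, 1 atm) above the separated molecules at ωB97M-V/def2-TZVP//B3LYP-D3(BJ)/def2-SVP in the gas phase. Put as a shift, going from electronic energy to free energy (harmonic, 1 atm) at B3LYP-D3(BJ)/def2-SVP in the gas phase raises the barrier, counted from the separated molecules, by 13.9 kcal/mol.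

How are the soft vibrations handled in the alternative treatment? In the scheme after Grimme, the entropy of each vibration lies between that of a harmonic oscillator and that of a free rotor, the softer the vibration the closer to the rotor, while zero-point energy and enthalpy stay harmonic. With that scheme the calculation reaches a barrier of 16.8 kcal/mol in free energy (low modes after Grimme, 1 atm) above the separated molecules at ωB97M-V/def2-TZVP//B3LYP-D3(BJ)/def2-SVP in the gas phase.

What does the standard state change? On the harmonic route the saddle point now has a barrier of 13.8 kcal/mol in free energy (harmonic, 1 M) above the separated molecules at ωB97M-V/def2-TZVP//B3LYP-D3(BJ)/def2-SVP in the gas phase. The route after Grimme ends at a barrier of 14.9 kcal/mol in free energy (low modes after Grimme, 1 M) above the separated molecules at ωB97M-V/def2-TZVP//B3LYP-D3(BJ)/def2-SVP in the gas phase.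

Where does the step lead? The path ends with a -63.1 kcal/mol reaction energy in electronic energy between the minima at the two ends of the path at ωB97M-V/def2-TZVP//B3LYP-D3(BJ)/def2-SVP in the gas phase. The path also shows a -56.9 kcal/mol reaction energy in electronic energy between the minima at the two ends of the path at B3LYP-D3(BJ)/def2-SVP in the gas phase.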